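`C[C:3]#[N+:4][O-:2].O=C/[CH:5]=[CH:1]/C(F)(F)F>>C[C:3]1=[N:4][O:2][C@H:1](C(F)(F)F)[C@H:5]1C=O`

`C[C:3]#[N+:4][O-:2].CO/[CH:1]=[CH:5]/C=O>>CO[C@H:1]1[O:2][N:4]=[C:3](C)[C@@H:5]1C=O`

The two reactions drawn here belong to one class: read from left to right, each is a 1,3-dipolar cycloaddition of a nitrile oxide to an alkene.

What stays the same in both reactions is the nitrile oxide, acetonitrile oxide: a chain of three atoms with a methyl group on C3, a positive formal charge on N4 and a negative one on O2. The partner in each is an open-chain aldehyde whose double bond C5-C1 carries the formyl group on C5, and the two substituents on that bond stand trans as drawn. For both members, two new bonds form, C3-C5 and O2-C1, and no bond breaks. C5-C1 drops to a single bond, and C3-N4, drawn triple in the nitrile oxide, is drawn double in the product. The one group that is changed sits on C1: the trifluoromethyl member has a trifluoromethyl group there, joined through its carbon, and the methoxy member has a methoxy group, joined through its oxygen. The changed group therefore stands directly on an atom that takes up a new bond. Each product is an isoxazoline, a five-membered ring of C1, O2, N4, C3 and C5. It carries the methyl group on C3, the formyl group on C5 and the changed group on C1, and C1 and C5 are stereocentres as drawn.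

One set of geometries, from the gas phase, serves both media; all barriers here are electronic energies from one level, B3LYP-D3(BJ)/def2-SVP; a gap is called only where it is larger than 1.0 kcal/mol; a barrier means, for both members, the height above the separated molecules. The barriers in the gas phase are 3.6 kcal/mol for the trifluoromethyl member and 6.9 kcal/mol for the methoxy member; between the two lies a gap of 3.3 kcal/mol, the trifluoromethyl member being the lower. The trifluoromethyl member's barrier stands at 5.0 kcal/mol and the methoxy member's at 8.9 kcal/mol in a conductor-like polarizable continuum model of toluene: the two lie 3.9 kcal/mol apart, and the trifluoromethyl member has the lower barrier. Set against the gas phase, the conductor-like model of toluene moves the trifluoromethyl member's barrier by +1.4 kcal/mol and the methoxy member's by +2.0 kcal/mol; the gap between the two, counted as the methoxy member's barrier less the trifluoromethyl member's, changes from +3.3 kcal/mol to +3.9 kcal/mol, by 0.6 kcal/mol. Taking the counted pairs of the class together, 781 pairs of 884 reactions, the sizes of the moves have these medians: 0.9 kcal/mol for a barrier, 0.2 kcal/mol for a gap; for eight of ten gaps the move is 0.4 kcal/mol or less; counted over the 445 pairs whose gap is called in the gas phase: the same order in the conductor-like model of toluene in 420, the other order in none, too close to call in 25; the count holds this pair too. Turning to a further pair of the class, the gap in the gas phase carries over to the conductor-like model of toluene as it is, within 0.4 kcal/mol in eight cases of ten; against a gap's 0.2 kcal/mol, a barrier's own median move is 0.9 kcal/mol: twice as much or more; how true the continuum model is lies outside these numbers. With 0.6 kcal/mol, the move of this pair's gap lies beyond the 0.4 kcal/mol that eight of ten keep; and the order stands: the lower barrier is the trifluoromethyl member's in the gas phase and in the conductor-like model of toluene.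

How often such an estimate holds was counted on some computed cases of the class; for further cases it may hold less often.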